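What barrier does this ketene and alkyne pair have, and how far does the number depend on the kind of calculation?

Start with what is drawn, and with the groups on the reacting atoms: `O=[C:2]=[C:1](Cl)Cl.CC(=O)N(C)C[C:7]#[CH:9]>>CC(=O)N(C)C[C:7]1=[CH:9][C:1](Cl)(Cl)[C:2]1=O`. The step drawn here, read from left to right, is a [2+2] cycloaddition of a ketene with an alkyne to a cyclobutenone.

In the ketene `O=[C:2]=[C:1](Cl)Cl`, C1 bears two chlorine atoms and is doubly bonded to C2, which is also doubly bonded to the oxygen atom. In the alkyne `[CH:9]#[C:7]CN(C)C(C)=O`, a triple bond joins C7 to C9. C9 is the terminal carbon and bears one hydrogen. C7 bears a methylene group, and that methylene group is attached to a nitrogen carrying a methyl group and an acetyl group.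

Two bonds form, C1-C9 and C2-C7. C1-C2 drops to a single bond, and C7-C9 drops to a double bond. The product `CC(=O)N(C)C[C:7]1=[CH:9][C:1](Cl)(Cl)[C:2]1=O` holds a new four-membered carbon ring. In that ring C1 now bears the two chlorine atoms as a saturated carbon, C2 the carbonyl oxygen, C7 the methylene arm and C9 the hydrogen.

The geometries come from B3LYP-D3(BJ)/def2-SVP; the barriers, electronic energies in the gas phase, count from the separated molecules. The barrier of this step: 17.9 kcal/mol at M06-2X/def2-TZVP; 17.3 kcal/mol at ωB97M-V/def2-TZVP; the move, -0.6 kcal/mol. Over 102 steps of the class, computed alike, that change has a median of -0.8 kcal/mol; its middle eight tenths run from -1.5 kcal/mol to 0.0 kcal/mol: this step lies inside that span. The class's median added to the barrier at M06-2X/def2-TZVP estimates the barrier at ωB97M-V/def2-TZVP for a next step computed alike, 0.8 kcal/mol being the allowance: eight of ten or more of the steps counted came within the allowance. Left as they are, this step's two barriers are 0.6 kcal/mol apart; the sum with the median, 17.1 kcal/mol, is 0.2 kcal/mol off, within the allowance. This step is not among the 102 steps counted.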